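Cyano member: `C[C:5]([CH3:9])=[CH:6][CH-:3][N+:8]#[C:7]C#N>>C[C:5](=[CH2:9])/[CH:6]=[CH:3]\[N:8]=[CH:7]\C#N`. Phenyl member: `C[C:5]([CH3:9])=[CH:6][CH-:3][N+:8]#[C:7]c1ccccc1>>C[C:5](=[CH2:9])/[CH:6]=[CH:3]\[N:8]=[CH:7]\c1ccccc1`. One class holds both reactions shown: taken from left to right as drawn, either one is a [1,6] shift of hydrogen from a methyl group, cis to the dipole on the far carbon of the vinyl group, to the nitrile carbon of a C-vinyl nitrile ylide, giving a 2-azatriene.

One group is swapped between the two: C7 carries a cyano group in the cyano member and a phenyl group in the phenyl member. Everything else in these notes goes for both members.

Left-hand side: an open chain drawn with formal charges, minus on C3 and plus on N8. N8 is triply bonded to C7, and C5 is double-bonded to C6. C5 carries two methyl groups, and one of them is the C9 methyl, which holds H9.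

Right-hand side: an open chain drawn with no formal charges. C9 is a terminal methylene, and the former H9 sits on C7.

Bond bookkeeping: H9-C7 is the new bond, and H9-C9 is lost. C9-C5 rises to a double bond, C6-C3 rises to a double bond, and C5-C6 drops to a single bond. The triple bond at C7 is drawn double on the right.

Position of the swapped group: directly on C7 on both sides, which puts it on an atom whose bonds change. On the left, C7 holds the group and N8; on the right, it holds the group, N8 and H9. At the far end of the chain, C9 is five bonds from C7.

The reaction energies compared are electronic ones, for the gas phase; right-hand side less left-hand side, taken between the reactant and the product, each at its lowest located minimum: that is either member's reaction energy; the same structures, those optimised at B3LYP-D3(BJ)/def2-SVP, are used at both levels; two reaction energies within 1.0 kcal/mol of each other are too close to call; otherwise the more negative one is named as the lower.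

The cyano member's reaction energy at B3LYP-D3(BJ)/def2-SVP amounts to -21.4 kcal/mol, the phenyl member's to -24.9 kcal/mol; the difference comes to 3.5 kcal/mol, and the lower value belongs to the phenyl member.

At ωB97M-V/def2-TZVP the reaction energy of the cyano member is -24.8 kcal/mol and that of the phenyl member -27.6 kcal/mol; the phenyl member's reaction energy is the lower of the two, by 2.8 kcal/mol.

On paper, the phenyl member's reaction forwards and the cyano member's backwards add up to an exchange, whose energy is the phenyl member's reaction energy less the cyano member's.

The shifts from B3LYP-D3(BJ)/def2-SVP to ωB97M-V/def2-TZVP are -3.4 kcal/mol (the cyano member) and -2.7 kcal/mol (the phenyl member); the difference between the two changes by 0.7 kcal/mol, from -3.5 kcal/mol to -2.8 kcal/mol.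

From 113 reactions of this class 123 pairs were formed and counted: a pair's difference changes by a median of 0.7 kcal/mol, against 3.7 kcal/mol for a reaction energy alone, both as sizes; in eight pairs out of ten the change is 1.2 kcal/mol or less; 88 pairs can be ranked at B3LYP-D3(BJ)/def2-SVP, and at ωB97M-V/def2-TZVP the ranking is unchanged in 69, reversed in none and lost, as too close, in 19; this pair was itself counted for the class.

For one more pair from the class, the difference at B3LYP-D3(BJ)/def2-SVP is kept as the estimate at ωB97M-V/def2-TZVP, with 1.2 kcal/mol either way covering eight cases out of ten; the lower member stays the lower in 69 of 88 pairs that can be ranked; single reaction energies are shifted at least twice as much, 3.7 kcal/mol against 0.7 kcal/mol in the median; what is measured is the change of level, not the error of either level.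

This pair: a change of 0.7 kcal/mol in the difference, within the 1.2 kcal/mol that covers eight pairs in ten; the phenyl member stays the lower member, at B3LYP-D3(BJ)/def2-SVP and at ωB97M-V/def2-TZVP.

How often such an estimate holds was counted on some computed cases of the class; for further cases it may hold less often.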